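Student: For this one step, how high is the barrier in each of two kinds of calculation, and what do I allow for on a next step of its class?

Tutor: Take the two bonds in `C[CH:8](CN)[C:1]#[N:5]>>C[CH:8](CN)[N+:5]#[C-:1]`: C8-N5 forms and C8-C1 breaks. A carbon-nitrogen bond forms and a carbon-carbon bond breaks: this step and the other members of its class, steps that start from one molecule, taken from two public data sets and computed anew, share this pattern of bonds. Of a structure only the changing bonds, and which of them have an atom in common, decide on membership; 10 non-hydrogen atoms is the largest member's size.

The reactant is a branched, acyclic molecule with four carbon atoms and two nitrogen atoms. C8 is its branching carbon, and it carries one hydrogen, a methyl group, an aminomethyl group and the cyano carbon C1. C1 is bonded to C8 and triply bonded to N5, and N5 is the terminal atom of the cyano group, with no further bond. Three atoms react: C8, C1 and N5, and C8 is the atom common to both changing bonds. The new bond of the product joins C8 to N5. N5 now bears C8 and C1 and a formal positive charge, while C1, now the terminal atom, bears N5 alone and a formal negative charge.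

The geometries come from B3LYP-D3(BJ)/def2-SVP; the barriers, electronic energies in the gas phase, count from the minimum at the reactant end of the path. This step's barrier is 62.6 kcal/mol at B3LYP/def2-SVP and 62.1 kcal/mol at B3LYP-D3(BJ)/def2-SVP: it moves by -0.5 kcal/mol. The class's own record, 297 steps computed alike: a median move of -0.3 kcal/mol, eight of ten from -1.0 kcal/mol to +0.4 kcal/mol: this step lies inside that span. A small median move, -0.3 kcal/mol: the allowance is what to mind; for a next step computed alike expect the barrier at B3LYP-D3(BJ)/def2-SVP within 0.7 kcal/mol of its barrier at B3LYP/def2-SVP plus the class's median: of the steps counted, eight of ten or more bear that out. Taken as it is, this step's barrier at B3LYP/def2-SVP misses the one at B3LYP-D3(BJ)/def2-SVP by 0.5 kcal/mol; the sum with the median, 62.3 kcal/mol, is 0.2 kcal/mol off, within the allowance. This step is one of the 297 steps counted.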